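`CC(C)(C)O[C:8](=O)[CH-:4][O:2][CH2:9][CH:3]=[CH2:5]`

What can be trusted here before any number appears? Only the drawing. C4 carries the negative charge as drawn, and it is bonded to O2 and to C8, the carbonyl carbon of a tert-butyl ester group. O2 is bonded to C9, the methylene end of an allyl group, and C3 and C5 complete that group with their double bond. The step as drawn is `CC(C)(C)O[C:8](=O)[CH-:4][O:2][CH2:9][CH:3]=[CH2:5]>>CC(C)(C)O[C:8](=O)[C@H:4]([CH2:5][CH:3]=[CH2:9])[O-:2]`. On the right side C4 is bonded to C5, and O2, now without C9, carries the negative charge. So C5-C4 forms and C9-O2 breaks, while C3-C9 rises to a double bond and C5-C3 drops to a single bond. As drawn, from left to right, this step is a [2,3]-Wittig rearrangement.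

Where do the structures come from? The saddle point and the minima on both sides were optimised at B3LYP-D3(BJ)/def2-SVP, and each other level here is a single point on those structures. At the saddle point, five of the six labelled atoms, C4, O2, C9, C3 and C5, form a ring, and C8 stands outside it.

Three things remain open. How high is the saddle point? What separates the two ends of the step? And what happens to each answer when the level is changed?

What follows is electronic energy at B3LYP-D3(BJ)/def2-SVP in the gas phase, with each barrier counted from the reactant at its lowest located minimum, wherever nothing else is named. The saddle point stands at a 9.1 kcal/mol barrier above the reactant at its lowest located minimum, in electronic energy at B3LYP-D3(BJ)/def2-SVP in the gas phase. For the two ends of the step, the calculation finds a reaction energy of -8.6 kcal/mol between the reactant and the product, each at its lowest located minimum, in electronic energy at B3LYP-D3(BJ)/def2-SVP in the gas phase.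

What if only the basis set is exchanged? That single point comes to an 8.7 kcal/mol barrier above the reactant at its lowest located minimum, in electronic energy at B3LYP-D3(BJ)/6-31G(d)//B3LYP-D3(BJ)/def2-SVP in the gas phase. The two ends then stand at a reaction energy of -10.3 kcal/mol between the reactant and the product, each at its lowest located minimum, in electronic energy at B3LYP-D3(BJ)/6-31G(d)//B3LYP-D3(BJ)/def2-SVP in the gas phase. In electronic energy in the gas phase, the change from B3LYP-D3(BJ)/def2-SVP to B3LYP-D3(BJ)/6-31G(d)//B3LYP-D3(BJ)/def2-SVP moves the barrier, counted from the reactant at its lowest located minimum, by 0.4 kcal/mol: the two values count as about the same.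

And if the functional is exchanged as well? A further single point yields a 14.7 kcal/mol barrier above the reactant at its lowest located minimum, in electronic energy at M06-2X/6-311+G(d,p)//B3LYP-D3(BJ)/def2-SVP in the gas phase. Its answer for the two ends is a reaction energy of -10.4 kcal/mol between the reactant and the product, each at its lowest located minimum, in electronic energy at M06-2X/6-311+G(d,p)//B3LYP-D3(BJ)/def2-SVP in the gas phase. In electronic energy in the gas phase, the change from B3LYP-D3(BJ)/def2-SVP to M06-2X/6-311+G(d,p)//B3LYP-D3(BJ)/def2-SVP raises the barrier, counted from the reactant at its lowest located minimum, by 5.6 kcal/mol.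

One level remains to be checked, on the basis set of the optimisation and with another functional. It brings a 14.5 kcal/mol barrier above the reactant at its lowest located minimum, in electronic energy at ωB97X-D/def2-SVP//B3LYP-D3(BJ)/def2-SVP in the gas phase. For the two ends it brings a reaction energy of -10.3 kcal/mol between the reactant and the product, each at its lowest located minimum, in electronic energy at ωB97X-D/def2-SVP//B3LYP-D3(BJ)/def2-SVP in the gas phase. In electronic energy in the gas phase, the change from B3LYP-D3(BJ)/def2-SVP to ωB97X-D/def2-SVP//B3LYP-D3(BJ)/def2-SVP raises the barrier, counted from the reactant at its lowest located minimum, by 5.4 kcal/mol.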